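Which groups sit at the reacting atoms in `CCC(=O)[N-:8][N+:7](C)=[CH2:3].CS[C:4]#[C:6]C>>CCC(=O)[N:8]1[N:7](C)[CH2:3][C:6](C)=[C:4]1SC`? On the left, N8 carries the propanoyl group and a formal negative charge, N7 carries a methyl group and a formal positive charge, and C3 is a methylene end, double-bonded to N7. As drawn, from left to right, this step is a 1,3-dipolar cycloaddition of an azomethine imine to an alkyne.

What does its partner bring? The alkyne `C[C:6]#[C:4]SC` has a triple bond between C4 and C6. C4 carries the methylthio group through sulfur, and C6 carries a methyl group.

Which bonds are new on the right, and which are gone? C3-C6 forms, joining the methylene end to the alkyne carbon that bears methyl. N8-C4 forms, joining the nitrogen that bears the propanoyl group to the alkyne carbon that bears sulfur. No bond between labelled atoms is gone altogether: C3-N7 drops to a single bond, and C6-C4, triple on the left, is a double bond on the right.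

What stands on the right? The product `CCC(=O)[N:8]1[C:4](SC)=[C:6](C)[CH2:3][N:7]1C` is one molecule with a five-membered ring that holds two adjacent nitrogens. The ring runs through N8, N7, C3, C6 and C4. N7 and N8 carry no formal charge here.

By reaction energy is meant the difference between the separate, relaxed molecules of the two sides; the comparison is of electronic energies in the gas phase; the geometries come from B3LYP-D3(BJ)/def2-SVP and stay the same at both levels. For this step the calculation gives a reaction energy of -56.7 kcal/mol at M06-2X/def2-TZVP and of -60.7 kcal/mol at ωB97M-V/def2-TZVP: a shift of -4.0 kcal/mol. Over 137 counted steps of this class, shifts run from -4.0 kcal/mol to -2.5 kcal/mol in eight cases of ten, with a median of -3.2 kcal/mol; this step, one of those counted, lies at the lower end of that span. For a further step in this class, the reaction energy at ωB97M-V/def2-TZVP is estimated as the one at M06-2X/def2-TZVP less 3.2 kcal/mol, with a margin of 0.8 kcal/mol, that span's farthest reach from its median; the margin tells how well the one level can stand in for the other in this class, not how accurate either is. This step by the rule: -56.7 kcal/mol less 3.2 kcal/mol comes to -59.9 kcal/mol, against -60.7 kcal/mol at ωB97M-V/def2-TZVP; 0.8 kcal/mol apart, inside the margin.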